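`COC(OC)[C@H](C)[c:6]1[n:7][s:9][c:4](=O)[o:8]1>>COC(OC)[C@H](C)[C:6]#[N+:7][S-:9].O=[C:4]=[O:8]`

`COC(=O)[C@@H](C)[c:6]1[n:7][s:9][c:4](=O)[o:8]1>>COC(=O)[C@@H](C)[C:6]#[N+:7][S-:9].O=[C:4]=[O:8]`

The two reactions shown share their class: either one, taken from left to right as drawn, is a loss of carbon dioxide from a 1,3,4-oxathiazol-2-one to a nitrile sulfide.

The dimethoxymethyl member and the methoxycarbonyl member share one reacting core. The left-hand side of each is a single molecule built on a five-membered ring. Around that ring run C6, N7, S9, C4 and O8, and C4 carries a carbonyl oxygen outside the ring. The right-hand side of each holds two separate molecules: carbon dioxide, which contains C4 and O8, and an open chain in which C6, N7 and S9 stand in a row, with a formal positive charge on N7 and a formal negative charge on S9. Two bonds break, C6-O8 and S9-C4, and the ring is gone. C4-O8, a single bond on the left, rises to a double bond; C6-N7, a double bond in the ring, is a triple bond on the right. The one changed group is the dimethoxymethyl group in the dimethoxymethyl member and the methoxycarbonyl group in the methoxycarbonyl member. It stands on a carbon that also bears a methyl group and a hydrogen. That carbon, itself no atom whose bonds change, is the neighbour of C6, and the group is attached to this neighbour on the left and on the right alike.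

Only the level changes; the reaction energies stay electronic and in the gas phase; a difference of 1.0 kcal/mol or less is too close to call; above that, the lower reaction energy is the more negative or less positive one; at neither level is a structure relaxed again: reactants and products stand as optimised at B3LYP-D3(BJ)/def2-SVP; for both members the reaction energy is taken between the separate, relaxed molecules of the two sides, right-hand side less left-hand side.

Taken at M06-2X/def2-TZVP, the reaction energy is 17.0 kcal/mol in the dimethoxymethyl member's case and 18.9 kcal/mol in the methoxycarbonyl member's, so that the dimethoxymethyl member lies 1.9 kcal/mol lower.

At ωB97M-V/def2-TZVP the dimethoxymethyl member shows a reaction energy of 21.3 kcal/mol, the methoxycarbonyl member one of 23.6 kcal/mol, so that the dimethoxymethyl member lies 2.3 kcal/mol lower.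

Run the methoxycarbonyl member's reaction forwards and the dimethoxymethyl member's backwards, on paper: the energy of that exchange is the methoxycarbonyl member's reaction energy less the dimethoxymethyl member's.

The step from M06-2X/def2-TZVP to ωB97M-V/def2-TZVP changes the reaction energy of the dimethoxymethyl member by +4.3 kcal/mol and that of the methoxycarbonyl member by +4.7 kcal/mol; the difference reads +1.9 kcal/mol at M06-2X/def2-TZVP and +2.3 kcal/mol at ωB97M-V/def2-TZVP and so changes by 0.4 kcal/mol.

Within the class (189 counted pairs from 157 reactions), a reaction energy shifts by 4.6 kcal/mol in the median, a difference by 0.1 kcal/mol (sizes only); eight in ten differences change by 0.2 kcal/mol at most; a lower member is named at M06-2X/def2-TZVP in 49 pairs; at ωB97M-V/def2-TZVP that member stays lower in 48, gives way in none, and the call is too close in 1; the pairs counted for the class include this pair.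

Looking ahead to the next pair of this class, take the difference as it stands at M06-2X/def2-TZVP and use that value at ωB97M-V/def2-TZVP: eight pairs out of ten stay within 0.2 kcal/mol; in 48 of the 49 ranked pairs the lower member stays the same; single reaction energies are shifted at least twice as much, 4.6 kcal/mol against 0.1 kcal/mol in the median; the 0.2 kcal/mol reflects how the differences scatter, not how accurate either level is.

Carried over unchanged, this pair's difference would be off by 0.4 kcal/mol, outside the 0.2 kcal/mol allowed; the dimethoxymethyl member stays the lower member, at M06-2X/def2-TZVP and at ωB97M-V/def2-TZVP.

How often such an estimate holds was counted on some computed cases of the class; for further cases it may hold less often.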